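`c1ccc(O[C:8]2=[CH:3][CH2:9]O[CH2:6]2)cc1`

Let us start at the board with the ring as drawn. The ring has five members, one of them an oxygen. A phenoxy group sits on C8 through its own oxygen, and C8 carries the double bond to C3. C6 is joined to C8, and C9 is joined to C3. Both C6 and C9 are bonded to the ring oxygen, and each holds a named hydrogen: H6 on C6, H9 on C9.

Here is the step: `c1ccc(O[C:8]2=[CH:3][CH2:9]O[CH2:6]2)cc1>>c1ccc(O[c:8]2[cH:3][cH:9]o[cH:6]2)cc1.[H][H]`.

The step drawn here, read from left to right, is a loss of dihydrogen from a five-membered ring (a 1,4-elimination across the ring).

Reading the two sides, we see that H6-C6 breaks, C9-H9 breaks, and H6-H9 forms. In the ring, C6-C8 rises to a double bond, C3-C9 rises to a double bond, and C8-C3 drops to a single bond. The phenoxy group stays on C8.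

We have one saddle point for all of this, optimised at B3LYP-D3(BJ)/def2-SVP together with the minima on both sides. Every other level is a single point on those geometries. We take them in a fixed order: a change of dispersion term, then a change of basis set, then a change of functional and basis set. How high is the saddle point at the level of its optimisation? What does each single point give? And by how much does each barrier differ from the first?

Before we count anything, energies are given in electronic energy at B3LYP-D3(BJ)/def2-SVP in the gas phase, unless something else is named, and a barrier is counted from the reactant at its lowest located minimum. The optimised saddle point carries a barrier of 52.5 kcal/mol in electronic energy above the reactant at its lowest located minimum at B3LYP-D3(BJ)/def2-SVP in the gas phase. The first single point comes with a barrier of 54.1 kcal/mol in electronic energy above the reactant at its lowest located minimum at B3LYP/def2-SVP//B3LYP-D3(BJ)/def2-SVP in the gas phase. The second has a barrier of 55.8 kcal/mol in electronic energy above the reactant at its lowest located minimum at B3LYP-D3(BJ)/6-31G(d)//B3LYP-D3(BJ)/def2-SVP in the gas phase. The third gives a barrier of 52.7 kcal/mol in electronic energy above the reactant at its lowest located minimum at PBE0-D3(BJ)/def2-TZVP//B3LYP-D3(BJ)/def2-SVP in the gas phase.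

Now we set the two ends of the step against each other, in the same order. The optimised minima have a reaction energy in electronic energy between the separate, relaxed molecules of the two sides at B3LYP-D3(BJ)/def2-SVP in the gas phase that comes to 16.0 kcal/mol. The first single point stands at a reaction energy in electronic energy between the separate, relaxed molecules of the two sides at B3LYP/def2-SVP//B3LYP-D3(BJ)/def2-SVP in the gas phase that comes to 14.6 kcal/mol. The second has a reaction energy in electronic energy between the separate, relaxed molecules of the two sides at B3LYP-D3(BJ)/6-31G(d)//B3LYP-D3(BJ)/def2-SVP in the gas phase that comes to 17.8 kcal/mol. The third comes with a reaction energy in electronic energy between the separate, relaxed molecules of the two sides at PBE0-D3(BJ)/def2-TZVP//B3LYP-D3(BJ)/def2-SVP in the gas phase that comes to 19.2 kcal/mol.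

Back to the saddle point, and to the differences, one single point at a time. For the first, in electronic energy in the gas phase, the change from B3LYP-D3(BJ)/def2-SVP to B3LYP/def2-SVP//B3LYP-D3(BJ)/def2-SVP raises the barrier, counted from the reactant at its lowest located minimum, by 1.6 kcal/mol. For the second, in electronic energy in the gas phase, the change from B3LYP-D3(BJ)/def2-SVP to B3LYP-D3(BJ)/6-31G(d)//B3LYP-D3(BJ)/def2-SVP raises the barrier, counted from the reactant at its lowest located minimum, by 3.4 kcal/mol. For the third, in electronic energy in the gas phase, the change from B3LYP-D3(BJ)/def2-SVP to PBE0-D3(BJ)/def2-TZVP//B3LYP-D3(BJ)/def2-SVP moves the barrier, counted from the reactant at its lowest located minimum, by 0.2 kcal/mol, which counts as about the same.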